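`C[C:2]1=[C:4]([N+](=O)[O-])[CH2:6][S:5](=O)(=O)[CH2:9]1>>C[C:2]([C:4]([N+](=O)[O-])=[CH2:6])=[CH2:9].O=[S:5]=O`

`C[C:2]1=[C:4](F)[CH2:6][S:5](=O)(=O)[CH2:9]1>>C[C:2]([C:4](F)=[CH2:6])=[CH2:9].O=[S:5]=O`

As drawn, from left to right, either reaction is a cheletropic loss of sulfur dioxide from a 3-sulfolene to a diene.

What stays the same in both reactions is the ring and what happens to it. Each starting material is a five-membered ring of four carbons and one sulfur, with two oxygens on the sulfur and one carbon-carbon double bond in the ring. Round the ring, in either member, C2 carries a methyl group and is double-bonded to C4, C4 is joined to the methylene carbon C6, C6 to the sulfur S5, S5 to the methylene carbon C9, and C9 back to C2. In the nitro member and the fluoro member alike, two bonds break, C6-S5 and C9-S5, and no new bond forms between two atoms. Among the four carbons, C6-C4 rises to a double bond, C2-C9 rises to a double bond, and C4-C2 drops to a single bond. The one change is the group on C4: the nitro member has a nitro group there, bonded through its nitrogen, and the fluoro member has a fluorine atom. C4 has no bond to sulfur; it stands next to C6, and both of its ring bonds change order. The products are sulfur dioxide, made of S5 and its two oxygens, and a diene running C9, C2, C4, C6, with the methyl group on C2 and the nitro group or the fluorine atom on C4.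

Either member's barrier starts from the reactant at its lowest located minimum; each structure is optimised at B3LYP-D3(BJ)/def2-SVP, and the harmonic frequencies are computed on it at the same level; all barriers here come from one level, B3LYP-D3(BJ)/def2-SVP, in the gas phase; no lower barrier is named where the two lie within 1.0 kcal/mol; the free energies are for 298.15 K, each molecule taken as an ideal gas at 1 atm.

In electronic energy one finds a barrier of 21.0 kcal/mol for the nitro member and of 20.0 kcal/mol for the fluoro member: the two lie 1.0 kcal/mol apart, too close to call.

For the nitro member the barrier in free energy is 18.9 kcal/mol, for the fluoro member it is 16.3 kcal/mol: the fluoro member has the lower barrier, by 2.6 kcal/mol.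

The nitro member's barrier moves by -2.1 kcal/mol from electronic energy to free energy, the fluoro member's by -3.7 kcal/mol; the gap between the two, counted as the fluoro member's barrier less the nitro member's, changes from -1.0 kcal/mol to -2.6 kcal/mol, by 1.6 kcal/mol.

With 397 pairs of 293 reactions of this class counted, 2.5 kcal/mol is the median size of a barrier's move and 0.4 kcal/mol that of a gap's; eight of ten gaps move by 1.2 kcal/mol or less; the order that is called in electronic energy, in 225 pairs, stands in free energy in 179, is turned round in none and is too close to call in 46; this pair is among those counted.

Should a further pair of this class come up, the estimate of the gap in free energy is the gap in electronic energy, to within 1.2 kcal/mol in eight cases of ten; a barrier by itself moves by 2.5 kcal/mol in the median, at least twice as far as a gap (0.4 kcal/mol); how true the harmonic treatment is lies outside these numbers.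

Worked on this pair: a move of 1.6 kcal/mol, beyond the allowance of 1.2 kcal/mol; too close to call in electronic energy, the pair's order is called in free energy: the fluoro member has the lower barrier.

How often such an estimate holds was counted on some computed cases of the class; for further cases it may hold less often.

Outside that comparison, on the same geometries, the more reliable ωB97M-V/def2-TZVP gives electronic barriers of 35.0 kcal/mol for the nitro member and 33.9 kcal/mol for the fluoro member.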